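`O=[N+]([O-])c1ccc(S[C:2]([O:3][CH2:4][CH:1]=[CH2:5])=[S:8])cc1`

The ring of atoms in which the bonds change has six members, S8, C2, O3, C4, C1 and C5, and it can be traced in the reaction as drawn: `O=[N+]([O-])c1ccc(S[C:2]([O:3][CH2:4][CH:1]=[CH2:5])=[S:8])cc1>>O=[N+]([O-])c1ccc(S[C:2](=[O:3])[S:8][CH2:5][CH:1]=[CH2:4])cc1`. The reactant is a xanthate ester. Its central carbon C2 carries the thiocarbonyl sulfur S8, the single-bonded oxygen O3 and a second sulfur, which links C2 to a benzene ring with a nitro group in the para position. O3 bears an unsubstituted allyl chain: C4 is the methylene carbon on oxygen, C1 is the middle carbon with one hydrogen, and C5 is the terminal methylene carbon, joined to C1 by the double bond. In the one step drawn, the new bond S8-C5 forms between the thiocarbonyl sulfur and the far end of the allyl chain, and O3-C4 breaks, which frees the chain from oxygen. C2-O3 rises to a double bond, S8-C2 drops to a single bond, C4-C1 rises to a double bond, and C1-C5 drops to a single bond. In the product, C2 is a carbonyl carbon with two sulfur neighbours, and S8 bears the allyl chain through C5, while C4 is now the terminal methylene carbon of the alkene. This reaction's class has a card (the numbers of one class's reactions, counted together), which rests on 31 reactions of our own computing; each is, as drawn, a [3,3] rearrangement of an O-allylic thiono compound to the S-allylic thiolo compound, drawn as one step; all of them start from an O-allylic S-methyl xanthate, N,N-dimethylthionocarbamate, O-methyl thionocarbonate or thionoacetate whose allyl part bears one group, an aromatic ring, on the middle carbon, an O-allyl S-aryl xanthate, or an O-allyl thionoester with an aromatic ring on the thiocarbonyl carbon; for each the path counted is the one that passes through a boat-shaped saddle point. All energies here are electronic, at ωB97M-V/def2-TZVP//B3LYP-D3(BJ)/def2-SVP in the gas phase, and a barrier is measured from the minimum at the reactant end of the path. On the card the middle eight tenths of the barriers run from 27.4 kcal/mol to 32.3 kcal/mol, around a median of 29.6 kcal/mol. The card checks itself: one member is left out and estimated by the median of the rest, and so each in turn; the mean miss is 1.4 kcal/mol, and 61% of the members are met within two kcal/mol. This reaction's own estimate, made without it, is 29.5 kcal/mol. 29.8 kcal/mol is the barrier from this reaction's own calculation. Among the card's barriers this one lies inside the span that holds eight of ten. The estimate missed by 0.3 kcal/mol, too low; that is smaller than the card's mean error of 1.4 kcal/mol. At the saddle point, S8-C5 spans 2.49 Å to 2.61 Å over the card's middle eight tenths, is estimated at 2.54 Å and calculated at 2.61 Å; O3-C4 spans 1.84 Å to 1.91 Å over the card's middle eight tenths, is estimated at 1.89 Å and calculated at 1.91 Å.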